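`C=[C-:4][NH+:8]=[C:6](C)C.[H]/N=[CH:5]\N`

Let us start with the bonds. C4-H5 forms and C6-C5 forms, while C5-H5 breaks. That is what we read when we put `C=[C-:4][NH+:8]=[C:6](C)C` next to `[H]/N=[CH:5]\N` and then draw `[H]/N=[C:5](\N)[C:6](C)(C)[NH:8][CH:4]=C`.

In the first molecule C4 carries the formal negative charge and N8 the formal positive one, and N8 is drawn with a double bond to C6, the carbon with the two methyl groups. In the second molecule C5 holds H5 and sits between the imine nitrogen and the amino group. In the product the former H5 is on C4, C5 is joined to C6, and C6-N8 drops to a single bond. The hydrogen and the carbon that held it end up on the two ends of the C4, N8, C6 unit, all in the same step.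

The saddle point and the minima on both sides were optimised at B3LYP-D3(BJ)/def2-SVP in the gas phase; the other levels are single points on those geometries. We fix our convention once: unless something else is named, an energy here is an electronic energy at B3LYP-D3(BJ)/def2-SVP in the gas phase, and a barrier is counted from the separated molecules.

Now our questions. How high is this barrier? What happens to the number when we leave the geometry's own level, and by how much?

We take the shifts before the barriers. For the same functional name with the same basis set, in electronic energy in the gas phase, the change from B3LYP-D3(BJ)/def2-SVP to B3LYP/def2-SVP//B3LYP-D3(BJ)/def2-SVP raises the barrier, counted from the separated molecules, by 7.6 kcal/mol. For the other functional name and the other basis set, in electronic energy in the gas phase, the change from B3LYP-D3(BJ)/def2-SVP to M06-2X/def2-TZVP//B3LYP-D3(BJ)/def2-SVP raises the barrier, counted from the separated molecules, by 4.1 kcal/mol.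

Then we write the barriers themselves on the board in that order of levels. At the geometry's own level the calculation finds a barrier in electronic energy above the separated molecules at B3LYP-D3(BJ)/def2-SVP in the gas phase that comes to 7.1 kcal/mol. Next to it we write a barrier in electronic energy above the separated molecules at B3LYP/def2-SVP//B3LYP-D3(BJ)/def2-SVP in the gas phase that comes to 14.7 kcal/mol. The third entry is a barrier in electronic energy above the separated molecules at M06-2X/def2-TZVP//B3LYP-D3(BJ)/def2-SVP in the gas phase that comes to 11.2 kcal/mol.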